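What does one swapped group do to the barrier of this step? I take the 4-fluorophenyl member first: `C/[C:5](=[N:4]\C1CC1)[N-:8][N+:2]#[C:7]c1ccc(F)cc1>>C[c:5]1[n:4](C2CC2)[c:7](-c2ccc(F)cc2)[n:2][n:8]1`. The cyclopropyl member has the same skeleton, with a cyclopropyl group in that one place: `C/[C:5](=[N:4]\C1CC1)[N-:8][N+:2]#[C:7]C1CC1>>C[c:5]1[n:4](C2CC2)[c:7](C2CC2)[n:2][n:8]1`.

I read the left side carefully. C5 carries a methyl group and a double bond to N4. N4 carries a cyclopropyl ring, and this ring stays in both members. N8 is the negative nitrogen on C5. N2 is the positive nitrogen next to it, and N2 is triply bonded to C7. The varied group sits on C7.

Now the right side. C7-N4 forms. The product as drawn has a five-membered ring. Its ring atoms are C5, N4, C7, N2 and N8. The ring no longer shows a triple bond between N2 and C7, and the formal charges have gone. I note the main point: the change stands directly on an atom that gains a bond.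

That leaves me three questions. Does the group on C7 alter the barrier? Does C7-N4 reach a different point at the transition state? Does the end of the step shift?

I take the barrier now, and I fix my energy convention. Unless something else is named, barriers are counted from the reactant at its lowest located minimum and given in electronic energy, in the gas phase, at ωB97M-V/def2-TZVP//B3LYP-D3(BJ)/def2-SVP. For this pair of ring closures, going from the cyclopropyl member to the 4-fluorophenyl member raises the barrier in electronic energy above the reactant at its lowest located minimum at ωB97M-V/def2-TZVP//B3LYP-D3(BJ)/def2-SVP in the gas phase by 1.4 kcal/mol, from 2.8 kcal/mol to 4.2 kcal/mol.

Next I look inside each transition state. One bond is drawn as forming, and I commit to it: C7-N4. It grows on the very atom that carries the group. I need a measure for it. The bond orders are of Wiberg's kind, in the IAO basis, at B3LYP-D3(BJ)/def2-SVP. How far has this bond come in each member? The share of its change in bond order that C7-N4 has made at the transition state of the cyclopropyl member, 11%, and that at the transition state of the 4-fluorophenyl member, 13%, are about the same.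

Where does that place each saddle point on the path? The transition state is early in both members.

I move on to the end of the step. Both products carry the same ring, and they differ in the group on C7. The reaction energy in electronic energy between the reactant and the product, each at its lowest located minimum at ωB97M-V/def2-TZVP//B3LYP-D3(BJ)/def2-SVP in the gas phase for the cyclopropyl member, -63.2 kcal/mol, and that for the 4-fluorophenyl member, -62.5 kcal/mol, are about the same.

One question remains for me: what do the two barriers look like with the method used for the geometries? The barrier in electronic energy above the reactant at its lowest located minimum at B3LYP-D3(BJ)/def2-SVP in the gas phase for the cyclopropyl member, 4.5 kcal/mol, and that for the 4-fluorophenyl member, 5.1 kcal/mol, are about the same.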